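`CC(=O)c1ccc([C@H:5]2[CH2:1][C:6](=O)[N:3]2C)cc1`

What happens to C1-C6 and C5-N3 when `CC(=O)c1ccc([C@H:5]2[CH2:1][C:6](=O)[N:3]2C)cc1>>CC(=O)c1ccc([CH:5]=[CH2:1])cc1.C[N:3]=[C:6]=O` runs, and what stands at each labelled atom?

As drawn, from left to right, this step is a [2+2] cycloreversion of a beta-lactam to an alkene and an isocyanate.

C1-C6 and C5-N3 are the two bonds that break. The other two bonds of the ring, C1-C5 and N3-C6, are single bonds in the reactant, and each rises to a double bond. As drawn, no bond forms between atoms that were apart.

Now take the reactant, `CC(=O)c1ccc([C@H:5]2[CH2:1][C:6](=O)[N:3]2C)cc1`, and walk around its ring. It has four members: C5 is joined to C1, C1 to C6, C6 to N3, and N3 back to C5. The two bonds that break lie opposite each other in this ring, and so do the two that remain.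

Each ring atom carries something different. C5 bears one hydrogen and a benzene ring, and it is a stereocentre. That benzene ring has an acetyl group para to C5. C1 is a methylene group, with two hydrogens and no other substituent. C6 is the carbonyl carbon of the lactam, with its oxygen outside the ring. N3 is the amide nitrogen and bears a methyl group. No bond of the acetyl group, the benzene ring or the methyl group changes as drawn.

Two molecules result. In the alkene `[CH2:1]=[CH:5]c1ccc(C(C)=O)cc1`, the new double bond joins a methylene end at C1 to C5, which now bears its hydrogen and the benzene ring and is a stereocentre no more. In the isocyanate `C[N:3]=[C:6]=O`, C6 bears two double bonds, one to N3 and one to its oxygen, and N3 bears the methyl group.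

B3LYP-D3(BJ)/def2-SVP for energies, geometries and harmonic frequencies alike, an ideal gas at 298.15 K and 1 atm; in this class one molecule passes through the saddle point, and barriers count from the reactant at its lowest located minimum. From electronic to Gibbs free energy a barrier adds three changes: zero-point energy, thermal enthalpy, and entropy times minus the temperature. A correction of -2.2 kcal/mol leads from 49.1 kcal/mol in electronic energy to 46.9 kcal/mol in free energy. In the 43 reactions counted for this class the median correction is -3.8 kcal/mol, four in five from -4.8 kcal/mol to -2.3 kcal/mol; here it lies over that range. For a further reaction of the class: its electronic barrier less 3.8 kcal/mol, margin 1.5 kcal/mol: enough in at least four of five counted reactions. Here: 49.1 kcal/mol less 3.8 kcal/mol leaves 45.3 kcal/mol, against 46.9 kcal/mol computed: 1.6 kcal/mol apart, outside the margin.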